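`Fc1ccc([N:3]=[N+:4]=[N-:8])cc1.C1CC1[C:5]#[CH:1]>>Fc1ccc(-[n:3]2[n:4][n:8][cH:1][c:5]2C2CC2)cc1`

`Fc1ccc([N:3]=[N+:4]=[N-:8])cc1.COC[C:5]#[CH:1]>>COC[c:5]1[n:3](-c2ccc(F)cc2)[n:4][n:8][cH:1]1`

The two reactions drawn here belong to one class: read from left to right, each is a 1,3-dipolar cycloaddition of an azide to an alkyne.

Both reactions start from the same azide, a benzene ring with fluorine para to the azide group. Its three nitrogens run in a chain: N3 is bonded to the ring, N4 is the central atom and N8 is the terminal one. The partner in both cases is a terminal alkyne with the triple bond C5-C1, where C1 carries the hydrogen and C5 carries the substituent.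

The bond changes as drawn are the same for both. Two bonds form, N3-C5 and N8-C1, and these tie the ends of the azide chain to the two alkyne carbons. Nothing breaks outright: the atoms of N4-N8 and of C5-C1 stay joined, as links in the new ring.

One group differs, the group on C5. In the cyclopropyl member it is a three-membered carbon ring, attached through one of its carbons. In the methoxymethyl member it is a methylene bonded to C5, with an ether oxygen on that methylene and a methyl group on the oxygen. In each member the group sits directly on an atom that takes a new bond.

Each product is a triazole, a five-membered ring of N3, N4, N8, C1 and C5. The fluorophenyl ring stands on N3, the hydrogen on C1 and the varied group on C5, on neighbouring ring atoms.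

Two barriers that lie 1.0 kcal/mol or less apart count as too close to call; a barrier means, for both members, the height above the separated molecules; no structure is optimised anew for either level: the geometries are those of B3LYP-D3(BJ)/def2-SVP; electronic energy and the gas phase hold for every barrier here.

The cyclopropyl member's barrier stands at 13.2 kcal/mol and the methoxymethyl member's at 10.1 kcal/mol at B3LYP-D3(BJ)/def2-SVP; between the two lies a gap of 3.1 kcal/mol, the methoxymethyl member being the lower.

At ωB97M-V/def2-TZVP one finds a barrier of 19.2 kcal/mol for the cyclopropyl member and of 17.4 kcal/mol for the methoxymethyl member; the methoxymethyl member's is the lower by 1.8 kcal/mol.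

The change from B3LYP-D3(BJ)/def2-SVP to ωB97M-V/def2-TZVP moves the cyclopropyl member's barrier by +6.0 kcal/mol and the methoxymethyl member's by +7.3 kcal/mol; with its sign, as the methoxymethyl member's barrier less the cyclopropyl member's, the gap reads -3.1 kcal/mol and then -1.8 kcal/mol: a move of 1.3 kcal/mol.

For the 420 pairs counted in this class, which 327 reactions make up, a barrier's move has a median size of 6.0 kcal/mol, a gap's move one of 0.4 kcal/mol, and eight of ten gaps move by no more than 0.7 kcal/mol; counted over the 226 pairs whose gap is called at B3LYP-D3(BJ)/def2-SVP: the same order at ωB97M-V/def2-TZVP in 192, the other order in 1, too close to call in 33; the count holds this pair too.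

Turning to a further pair of the class, take the gap at B3LYP-D3(BJ)/def2-SVP as the estimate of the gap at ωB97M-V/def2-TZVP, usually to within 0.7 kcal/mol; a single barrier is another matter: its median move, 6.0 kcal/mol, is at least twice the gap's, 0.4 kcal/mol; what is counted is how the change of level carries through a pair, not the error of either level.

This pair's own move of the gap, 1.3 kcal/mol, lies beyond the 0.7 kcal/mol of eight in ten; and the order stands: the lower barrier is the methoxymethyl member's at B3LYP-D3(BJ)/def2-SVP and at ωB97M-V/def2-TZVP.

How often such an estimate holds was counted on some computed cases of the class; for further cases it may hold less often.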